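`CC(=O)c1cccc(-[c:3]2[n:5][s:1][c:6](=O)[o:8]2)c1>>CC(=O)c1cccc([C:3]#[N+:5][S-:1])c1.O=[C:6]=[O:8]`

`O=[c:6]1[o:8][c:3](-c2cccc(-c3ccccc3F)c2)[n:5][s:1]1>>O=[C:6]=[O:8].Fc1ccccc1-c1cccc([C:3]#[N+:5][S-:1])c1`

As drawn, from left to right, either reaction is a loss of carbon dioxide from a 1,3,4-oxathiazol-2-one to a nitrile sulfide.

The one change between the two structures is the group on the central benzene ring: the acetyl member carries an acetyl group there, a methyl ketone, and the 2-fluorophenyl member carries a second benzene ring with a fluorine on the carbon next to the ring junction. Everything else in the two drawings is identical. Each starting material is a benzene ring with two substituents set meta to each other: the changed group and a five-membered ring of one sulfur, one nitrogen, one oxygen and two carbons. One of those two carbons carries an exocyclic carbonyl oxygen.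

Going round the heterocycle, C3 holds the central benzene ring and is drawn double-bonded to N5; N5 is joined to S1, S1 to the carbonyl carbon C6, C6 to O8, and O8 back to C3. In both reactions two bonds break, C3-O8 and S1-C6. C6-O8 rises to a double bond. C3-N5, drawn double in the ring, is drawn triple in the product. The changed group stands on no reacting atom and on no atom joined to one: it is further off, on the meta carbon of the central ring. The products are carbon dioxide, made of C6 and its two oxygens, and the aryl nitrile sulfide, a chain of C3, N5 and S1 with a positive formal charge on N5 and a negative one on S1.

A barrier means, for both members, the height above the reactant at its lowest located minimum; gaps of 1.0 kcal/mol or less are left uncalled; all barriers here are electronic energies in the gas phase; one set of geometries, from B3LYP-D3(BJ)/def2-SVP, serves both levels. At B3LYP/def2-SVP the calculation gives 34.7 kcal/mol for the acetyl member and 33.9 kcal/mol for the 2-fluorophenyl member: the two lie 0.8 kcal/mol apart, too close to call. At B3LYP-D3(BJ)/def2-SVP the barrier is 34.7 kcal/mol for the acetyl member and 33.6 kcal/mol for the 2-fluorophenyl member; the 2-fluorophenyl member's is the lower by 1.1 kcal/mol. The acetyl member's barrier moves by 0.0 kcal/mol from B3LYP/def2-SVP to B3LYP-D3(BJ)/def2-SVP, the 2-fluorophenyl member's by -0.3 kcal/mol; the 2-fluorophenyl member's barrier less the acetyl member's makes a gap of -0.8 kcal/mol before the change and of -1.1 kcal/mol after, a move of 0.3 kcal/mol. Among 189 counted pairs that 157 reactions of the class form, a gap moves by 0.1 kcal/mol in the median where a barrier moves by 0.2 kcal/mol (sizes alone), and by 0.3 kcal/mol or less in eight pairs of ten; 73 of the pairs have a gap that is called at B3LYP/def2-SVP: at B3LYP-D3(BJ)/def2-SVP the order is kept in 62 of these, turned round in none and too close to call in 11; this pair is one of those counted. When a further pair of the class is taken up, the gap at B3LYP/def2-SVP carries over to B3LYP-D3(BJ)/def2-SVP as it is, within 0.3 kcal/mol in eight cases of ten; a barrier by itself moves by 0.2 kcal/mol in the median, at least twice as far as a gap (0.1 kcal/mol); how true either level is lies outside these numbers. For this pair the gap's move is 0.3 kcal/mol: within the 0.3 kcal/mol of eight in ten; at B3LYP/def2-SVP the two are too close to call; at B3LYP-D3(BJ)/def2-SVP the 2-fluorophenyl member has the lower barrier.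

How often such an estimate holds was counted on some computed cases of the class; for further cases it may hold less often.

The barriers are better taken from ωB97M-V/def2-TZVP, which on the same geometries gives 42.3 kcal/mol for the acetyl member and 41.1 kcal/mol for the 2-fluorophenyl member.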